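`CN(C)C(=O)[C:1]1=[C:2](C)[CH2:8][S@:4](=O)[O:5][CH2:9]1`

Begin with the ring of atoms in which the bonds change: at the transition state of this step the reacting atoms C1, C2, C8, S4, O5 and C9 form a ring of six atoms, and the shape is endo. Here is the step as drawn, with those atoms labelled: `CN(C)C(=O)[C:1]1=[C:2](C)[CH2:8][S@:4](=O)[O:5][CH2:9]1>>CN(C)C(=O)[C:1]([C:2](C)=[CH2:8])=[CH2:9].O=[S:4]=[O:5]`. As drawn, from left to right, this step is a retro-hetero-Diels-Alder loss of sulfur dioxide from a sultine to a diene.

What can you read off the structures? Go round the reactant `C[C:2]1=[C:1](C(=O)N(C)C)[CH2:9][O:5][S@@:4](=O)[CH2:8]1` atom by atom. C1 carries the dimethylamide group and is double-bonded to C2. C2 carries a methyl group and is joined to the methylene carbon C8. C8 is bonded to the sulfur S4, and S4 holds a second oxygen outside the ring and is bonded to O5. O5 is bonded to the methylene carbon C9, which closes back on C1.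

Which bonds have to go? Two bonds break, C8-S4 and C9-O5. Now look at the rest of the drawing: C8-C2 rises to a double bond, C1-C9 rises to a double bond, and C2-C1 drops to a single bond. O5-S4 rises to a double bond as well. That leaves you with the diene `C=C(C)C(=C)C(=O)N(C)C` and sulfur dioxide, `O=S=O`.

The drawing leaves questions open. How high is the barrier? How far does that number differ from one level of theory to another? And how do the two sides of the step stand in energy?

The saddle point and the minima on both sides were optimised at B3LYP-D3(BJ)/def2-SVP, and every other level here is a single point on those geometries. For the energies, the level is B3LYP-D3(BJ)/def2-SVP in the gas phase, the energies are given in electronic energy and a barrier is counted from the reactant at its lowest located minimum, unless something else is named.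

What does each single point do to the barrier? Take the shifts one at a time. In the calculation, set against B3LYP-D3(BJ)/def2-SVP, M06-2X/6-311+G(d,p)//B3LYP-D3(BJ)/def2-SVP raises the barrier, counted from the reactant at its lowest located minimum, by 7.5 kcal/mol; both barriers are in electronic energy in the gas phase. For the second single point, set against B3LYP-D3(BJ)/def2-SVP, M06-2X/def2-TZVP//B3LYP-D3(BJ)/def2-SVP raises the barrier, counted from the reactant at its lowest located minimum, by 5.3 kcal/mol; both barriers are in electronic energy in the gas phase. For the third, set against B3LYP-D3(BJ)/def2-SVP, ωB97X-D/6-311+G(d,p)//B3LYP-D3(BJ)/def2-SVP raises the barrier, counted from the reactant at its lowest located minimum, by 6.1 kcal/mol; both barriers are in electronic energy in the gas phase.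

With the shifts in hand, what are the barriers themselves? Here, on the geometries optimised at B3LYP-D3(BJ)/def2-SVP, the saddle point's and those of the minima on both sides, the barrier in electronic energy above the reactant at its lowest located minimum in the gas phase comes to 18.5 kcal/mol at B3LYP-D3(BJ)/def2-SVP, 26.0 kcal/mol at M06-2X/6-311+G(d,p), 23.8 kcal/mol at M06-2X/def2-TZVP and 24.6 kcal/mol at ωB97X-D/6-311+G(d,p).

Now turn to the two sides of the step, and take the levels in the same order. You start with a reaction energy that comes to 20.5 kcal/mol in electronic energy between the separate, relaxed molecules of the two sides at B3LYP-D3(BJ)/def2-SVP in the gas phase. Next comes a reaction energy that comes to 21.9 kcal/mol in electronic energy between the separate, relaxed molecules of the two sides at M06-2X/6-311+G(d,p)//B3LYP-D3(BJ)/def2-SVP in the gas phase. Then you have a reaction energy that comes to 14.7 kcal/mol in electronic energy between the separate, relaxed molecules of the two sides at M06-2X/def2-TZVP//B3LYP-D3(BJ)/def2-SVP in the gas phase. The third single point gives a reaction energy that comes to 16.9 kcal/mol in electronic energy between the separate, relaxed molecules of the two sides at ωB97X-D/6-311+G(d,p)//B3LYP-D3(BJ)/def2-SVP in the gas phase.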